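On seeing `CC(NN)C(=O)O` beside `CC(O)C(=O)NN`, the forecaster thought of two groups that trade places across the bond joining two neighbouring carbons. The labelled reaction is `C[CH:6]([C:4](=O)[OH:8])[NH:5]N>>C[CH:6]([OH:8])[C:4](=O)[NH:5]N`. Read off the drawn structures, four bonds change. N5-C4 forms and C6-O8 forms. C4-O8 breaks and C6-N5 breaks. The reacting atoms C4, N5, C6 and O8 make up a ring of four atoms at the transition state, and the product side is one molecule.

The forecaster reasoned that a four-centre exchange of this kind should be orbitally demanding, since each migrating atom would have to bridge both carbons with its old and its new bond both partial. It thought that the carbonyl group on C4 would help somewhat, because the incoming nitrogen could approach C4 in the manner of a nucleophile attacking a carbonyl carbon. The forecaster judged the unprotonated hydroxyl group to be a poor leaving group, and it expected the attack of O8 on the saturated carbon C6 to be difficult. From these points the forecaster concluded that the barrier should be typical of an uncatalysed exchange of this type.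

On the position of the transition state, the forecaster argued that the product should lie only a little apart from the reactant in energy. It inferred that the bond changes would be roughly symmetric, so that the transition state should be central. For the two bonds to nitrogen, the forecaster expected C6-N5 to be stretched and N5-C4 to be partly made. It guessed the forming bond to be the slightly shorter of the two, because attack at the carbonyl carbon should run ahead of the other changes.

Now the geometry of the saddle point. The calculation gives lengths of 1.48 Å for N5-C4 and 2.16 Å for C6-O8 and 1.58 Å for C4-O8 and 2.32 Å for C6-N5 at the transition state. A note on the quantities that come next: the charges are IAO charges and the bond orders are of Wiberg's kind, in the IAO basis, at B3LYP-D3(BJ)/def2-SVP on the data set's geometries. Around the four-membered ring the calculation gives a bond order of 0.88 for N5-C4 at the transition state and a bond order of 0.21 for C6-N5. For the two bonds to oxygen it gives a bond order of 0.63 for C4-O8 and a bond order of 0.30 for C6-O8. On how far each bond to nitrogen has come: N5-C4 has made 71% of its change in bond order, and C6-N5 has made 79% of its change in bond order. By this measure the guess that attack at the carbonyl carbon would run ahead of the other changes does not hold, since the breaking of C6-N5 is further along. On the bonds to oxygen: C4-O8 has made 44% of its change in bond order, and C6-O8 has made 29% of its change in bond order. Over the whole ring, on average the four forming and breaking bonds stand at 56% of their change in bond order, and the calculation gives a synchronicity of 0.77 at the transition state.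

The question of height remains, and it needs a convention: unless something else is named, an energy here is an electronic energy at B3LYP-D3/TZVP in the gas phase, and a barrier is counted from the reactant as the data set optimised it on its own. Bond orders and charges are ours, at B3LYP-D3(BJ)/def2-SVP on the geometries of the RGD1 data set; the energies are that set's own, at B3LYP-D3/TZVP; the set assigned the saddle point to this reaction with a trained classifier, and it reports no path followed from it at a DFT level. For the forward direction the calculation gives a barrier of 76.5 kcal/mol in electronic energy at B3LYP-D3/TZVP in the gas phase (above the reactant as the data set optimised it on its own). Between the two sides it gives a -3.2 kcal/mol reaction energy in electronic energy at B3LYP-D3/TZVP in the gas phase (between the molecules of the two sides, each as the data set optimised it on its own). For the way back it gives a reverse barrier of 79.6 kcal/mol in electronic energy at B3LYP-D3/TZVP in the gas phase (above the product as the data set optimised it on its own).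

The verdicts come item by item. On the barrier: the blind forecast of 65.0 kcal/mol for the barrier in electronic energy at B3LYP-D3/TZVP in the gas phase (above the reactant as the data set optimised it on its own) was 11.5 kcal/mol too low. On the position of the saddle point: the blind forecast that the transition state would be central holds: this is a central transition state. On the forming bond to nitrogen: the blind forecast of 1.90 Å for N5-C4 at the transition state was 0.42 Å too long. On the breaking bond to nitrogen: the forecast of 2.00 Å for C6-N5 was 0.32 Å too short.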